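`C/[CH:9]=[CH:8]/[CH:6]=[CH2:5].O=C1C=C(Br)C(=O)[CH:2]=[CH:4]1>>C[C@@H:9]1[CH:8]=[CH:6][CH2:5][C@H:2]2C(=O)C(Br)=CC(=O)[C@@H:4]12`

`FC(F)(F)/[CH:9]=[CH:8]/[CH:6]=[CH2:5].O=C1C=C(Br)C(=O)[CH:2]=[CH:4]1>>O=C1C=C(Br)C(=O)[C@@H:2]2[CH2:5][CH:6]=[CH:8][C@@H:9](C(F)(F)F)[C@H:4]12`

Each of the two reactions drawn here, read from left to right, is a Diels-Alder reaction.

The single change between the two reactions stands on C9 of the diene: the methyl member carries a methyl group there, and the trifluoromethyl member carries a trifluoromethyl group. Each diene is an open chain of four carbons, C5, C6, C8 and C9, with double bonds drawn at C5-C6 and C8-C9. C5 is an unsubstituted methylene end. The partner in both members is one molecule, a bromobenzoquinone: a six-membered ring with two carbonyl groups and two ring double bonds, one of which carries the bromine atom. The other ring double bond, C2-C4, bears a hydrogen on each carbon and is the reacting bond of the dienophile. In both members two bonds form, C5-C2 and C9-C4, and the drawing shows no bond that breaks. C2-C4 drops to a single bond, as do C5-C6 and C8-C9, while C6-C8 rises to a double bond. The reacting atoms make up a ring of six atoms. The changed group sits directly on C9, a terminus of the diene and an atom that receives a new bond. Each product is a fused bicycle: a new six-membered ring with its double bond at C6-C8, joined at C2 and C4 to the original ring, which keeps both carbonyl groups and the double bond with the bromine atom.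

The numbers compared are barriers at B3LYP-D3(BJ)/def2-SVP in the gas phase; no structure is optimised anew for the other kind of energy: geometries and harmonic frequencies are those of B3LYP-D3(BJ)/def2-SVP; both members' barriers are counted from the separated molecules; a gap is called only where it is larger than 1.0 kcal/mol; a free energy here means 298.15 K and an ideal gas at 1 atm for every molecule; two freely moving molecules have become one body at the saddle point, which trades translation and rotation for vibration, and the free energy counts this trade where the electronic energy does not. Each member's transition state is the exo one; the endo paths are not compared here.

For the methyl member the barrier in electronic energy is 6.6 kcal/mol, for the trifluoromethyl member it is 12.0 kcal/mol, a gap of 5.4 kcal/mol with the methyl member as the lower.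

In free energy the barrier is 22.4 kcal/mol for the methyl member and 27.3 kcal/mol for the trifluoromethyl member; between the two lies a gap of 4.9 kcal/mol, the methyl member being the lower.

The barriers move by +15.8 kcal/mol for the methyl member and by +15.3 kcal/mol for the trifluoromethyl member between electronic energy and free energy; taken as the trifluoromethyl member's barrier less the methyl member's, the gap is +5.4 kcal/mol in electronic energy and +4.9 kcal/mol in free energy, a move of 0.5 kcal/mol.

Taking the counted pairs of the class together, 3,505 pairs of 3,749 reactions, barriers move by 15.0 kcal/mol in the median, gaps by 0.3 kcal/mol, each taken without its sign; in eight of ten pairs the gap moves by 0.7 kcal/mol at most; 2,051 of the pairs have a gap that is called in electronic energy: in free energy the order is kept in 1,832 of these, turned round in 1 and too close to call in 218; this pair is among those counted.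

Where a further pair of the class comes in, take the gap in electronic energy as the estimate of the gap in free energy, usually to within 0.7 kcal/mol; against a gap's 0.3 kcal/mol, a barrier's own median move is 15.0 kcal/mol: twice as much or more; the 0.7 kcal/mol comes from the spread of the gaps' moves and says nothing of the error of the harmonic treatment.

For this pair the gap's move is 0.5 kcal/mol: within the 0.7 kcal/mol that covers eight cases of ten; and the order stands: the lower barrier is the methyl member's in electronic energy and in free energy.

How often such an estimate holds was counted on some computed cases of the class; for further cases it may hold less often.

The electronic barriers are better taken from ωB97M-V/def2-TZVP, which on the same geometries gives 14.0 kcal/mol for the methyl member and 19.5 kcal/mol for the trifluoromethyl member.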